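Start with the groups on and next to the reacting atoms, all read off `N#C[C:3]#[N+:5][O-:2].O=C1CCC[CH:9]=[C:7]1Cl>>N#C[C:3]1=[N:5][O:2][C@:7]2(Cl)C(=O)CCC[C@H:9]12`. As drawn, from left to right, this step is a 1,3-dipolar cycloaddition of a nitrile oxide to an alkene. In the nitrile oxide, C3 carries a cyano group and is triple-bonded to N5, and N5 is bonded to O2; N5 bears the formal positive charge, O2 the formal negative one. The alkene is part of a six-membered ring that is also a ketone. C7 carries a chlorine and is bonded directly to the carbonyl carbon. C9 carries one hydrogen and one end of a chain of three methylene groups, whose other end is on the carbonyl carbon. C3-C9 is one new bond and O2-C7 is the other. C3-N5 drops to a double bond and C9-C7 drops to a single bond. The formal charges on N5 and O2 are gone in the product. There, C3, N5, O2, C7 and C9 make up a five-membered ring that shares C9-C7 with the six-membered ring, and C7 and C9 are drawn as stereocentres. As its zero a barrier has the separated molecules; the barriers told here are electronic energies, all at B3LYP-D3(BJ)/def2-SVP; no structure was relaxed in a solvent model: each such model acts on the gas-phase geometries as they are. From the gas phase to a conductor-like polarizable continuum model of acetonitrile this step's barrier goes from 9.0 kcal/mol to 9.8 kcal/mol: a change of +0.8 kcal/mol. With 1,540 steps of this class counted, the median of the shifts is +1.6 kcal/mol, and +0.8 kcal/mol to +3.0 kcal/mol is the span of eight in ten; this step, itself counted, lies at the lower edge of that span. With a further step of the class in view, the barrier in the gas phase plus 1.6 kcal/mol serves as the estimate of the one in the conductor-like model of acetonitrile; the margin on that is 1.4 kcal/mol, the span's greatest distance from the median; the margin takes up the spread of the shift: how near a continuum model comes to a real solvent is another matter; with 1.4 kcal/mol of margin on 1.6 kcal/mol, eight cases of ten share the sign of the shift, while its size runs from +0.8 kcal/mol to +3.0 kcal/mol. Carried out on this step, the rule gives 9.0 kcal/mol plus 1.6 kcal/mol, that is 10.6 kcal/mol; the barrier computed in the conductor-like model of acetonitrile is 9.8 kcal/mol; the gap, 0.8 kcal/mol, lies inside the margin; the barrier in the gas phase, left as it is, lies just as far from the value computed in the conductor-like model of acetonitrile, 0.8 kcal/mol.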